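The bonds to be made and broken stand in the labelled reaction `C=C1C[O:6][C:3](=O)[O:5][C:2]1=C>>C=C1C[O:6][C:2]1=C.O=[C:3]=[O:5]`: C2-O6 has to form, and C2-O5 and C3-O6 have to break. The steps of its class are taken from two public data sets and computed anew: those in which the same pattern of bonds between the same elements forms, breaks and changes in order. The reactant is a cyclic carbonate with a six-membered ring, whose atoms run C2, O5, C3, O6, a methylene carbon and an unlabelled ring carbon that closes back onto C2. C3 is the carbonyl carbon of the carbonate: it carries a doubly bonded, unlabelled oxygen, and its two single bonds to oxygen go to O5 and O6. O5 links C3 to C2. O6 links C3 to the ring's methylene carbon. C2 is an alkene carbon that bears an exocyclic methylene group, and its remaining single bond goes to the unlabelled ring carbon, which bears a second exocyclic methylene group. C2 and O6 stand opposite each other in the ring, three bonds apart along either path. At the saddle point the reacting atoms C2, O5, C3 and O6 form a ring of four atoms. C3-O5 rises to a double bond. The new C2-O6 bond closes a four-membered ring made of C2, O6, the methylene carbon and the unlabelled ring carbon: an oxetane in which C2 now bears O6 in place of O5, with both exocyclic methylene groups still in place. C3 leaves as carbon dioxide, doubly bonded to O5 and to its unlabelled oxygen. Electronic energies in the gas phase, barriers from the minimum at the reactant end of the path; both levels on geometries from B3LYP-D3(BJ)/def2-SVP. This step's barrier is 78.0 kcal/mol at M06-2X/def2-TZVP and 72.6 kcal/mol at ωB97M-V/def2-TZVP: it moves by -5.4 kcal/mol. Of its class 112 steps are computed alike: for them that move has a median of -3.6 kcal/mol, and eight of ten lie between -5.0 kcal/mol and -2.8 kcal/mol: this step lies under the lower end of that span. Add the class's median to a barrier at M06-2X/def2-TZVP: in eight of ten or more of these steps the sum lay within 1.4 kcal/mol of the barrier at ωB97M-V/def2-TZVP; on a next step of the class allow for as much. For this step the sum is 74.4 kcal/mol and the barrier at ωB97M-V/def2-TZVP 72.6 kcal/mol: 1.8 kcal/mol apart, outside the allowance; with nothing added the two barriers lie 5.4 kcal/mol apart; this step is itself among the 112 steps counted.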